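Notes to self on the loss of formaldehyde from `[H]/N=C(\C)OCO`. On seeing the structures, the forecaster thought of a four-centre exchange. It pictured the hydroxyl oxygen swinging onto the imidate carbon while the ether oxygen leaves with the methylene group.

What the drawing says, before any reasoning. The labelled reactant is `[H]/N=[C:2](\C)[O:1][CH2:5][OH:7]`. C2 carries the imine nitrogen, a methyl group and the ether oxygen O1. O1 is joined to the methylene carbon C5, and C5 carries the hydroxyl oxygen O7. The products are `[O:1]=[CH2:5]` and `[H]/N=[C:2](\C)[OH:7]`. To get there, C2-O7 forms, C2-O1 breaks and C5-O7 breaks. C5-O1 rises to a double bond, the carbonyl of formaldehyde. O7 has its hydrogen on both sides of the arrow. The reacting atoms C2, O1, C5 and O7 form a ring of four atoms at the transition state.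

Now the forecaster's route to its guesses. The forecaster reasoned that a square exchange of sigma bonds should be electronically disfavoured in the gas phase. It reasoned that the lone pairs on the two oxygens would be pushed close to each other, so the barrier should be high. Some relief was expected from the substituents on the imidate carbon. The forecaster argued that the nitrogen lone pair could donate into that carbon as the ether oxygen departs, and that the methyl group would add a little donation. The forecaster judged the overall reaction to be close to thermoneutral, so the transition state should be central. For the lengths, the forecaster assumed partial bonds of the kind it thought typical for four-centre exchanges. It expected the bond from the imidate carbon to the ether oxygen to be the shorter of the two breaking bonds, because the imine should assist it. The bond from the methylene carbon to the hydroxyl oxygen was expected to stretch further as formaldehyde flattens.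

On to the calculation, geometry ahead of energy. Start with the ether bond on the imidate carbon: the optimised structures have a C2-O1 distance of 1.37 Å at the reactant end of the path and a C2-O1 distance of 1.86 Å at the transition state. The forecast of 1.85 Å for C2-O1 is 0.01 Å shorter than the calculated value and counts as a hit. The other breaking bond goes from a C5-O7 distance of 1.39 Å at the reactant end of the path to a C5-O7 distance of 1.57 Å at the transition state. For this one, the forecast of 2.00 Å for C5-O7 is 0.43 Å longer than the calculated value. The new bond shows a C2-O7 distance of 1.70 Å, on its way to a C2-O7 distance of 1.36 Å at the product end of the path.

How far has each bond come at the saddle point? A convention to keep in mind: by bond order is meant the Wiberg bond order in the IAO basis, by charge the IAO charge, at B3LYP-D3(BJ)/def2-SVP. On that scale C2-O1 stands at 62% of its change in bond order at the transition state, and C5-O7 stands at 29% of its change in bond order. For the forming bond, C2-O7 stands at 52% of its change in bond order. Over the set, on average the three forming and breaking bonds stand at 48% of their change in bond order. As to where the saddle point lies on the path, the blind forecast that the transition state would be central holds: the transition state is central.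

Energies come last. Convention for these notes: the level is ωB97M-V/def2-TZVP//B3LYP-D3(BJ)/def2-SVP in the gas phase and the energies are given in electronic energy, unless something else is named; a barrier is counted from the minimum at the reactant end of the path. The two ends of the path are separated by a reaction energy of 5.8 kcal/mol in electronic energy between the minima at the two ends of the path at ωB97M-V/def2-TZVP//B3LYP-D3(BJ)/def2-SVP in the gas phase. At this level and between these minima, the reaction is more uphill than the forecaster's guess of close to thermoneutral. One other functional for comparison has a 62.7 kcal/mol barrier in electronic energy above the minimum at the reactant end of the path at M06-2X/def2-TZVP//B3LYP-D3(BJ)/def2-SVP in the gas phase. The climb to the four-membered ring comes out as a 59.5 kcal/mol barrier in electronic energy above the minimum at the reactant end of the path at ωB97M-V/def2-TZVP//B3LYP-D3(BJ)/def2-SVP in the gas phase. The blind forecast of 44.0 kcal/mol for the barrier in electronic energy above the minimum at the reactant end of the path at ωB97M-V/def2-TZVP//B3LYP-D3(BJ)/def2-SVP in the gas phase lies 15.5 kcal/mol under the calculated value.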